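What can be read off the drawing alone? The reactant `[H]/[N:2]=[CH:5]/[CH:9](N)[C:4](N)(O)[OH:7]` carries an imine at one end, N2 doubly bonded to C5. C5 is joined to C9, which bears an amino group. C9 is joined to C4, and C4 bears an amino group and two hydroxyl groups, one of them O7 with its hydrogen H7. Counting N2, C5, C9, C4, O7 and H7 gives a ring of six reacting atoms. The products are `N[C:4](=[O:7])O` and `N/[CH:9]=[CH:5]/[NH2:2]`. To get there, N2-H7 forms, O7-H7 breaks and C4-C9 breaks. C4-O7 rises to a double bond, C5-C9 rises to a double bond, and N2-C5 drops to a single bond.

What would one anticipate with nothing but these structures? The forecaster reasoned that the amino and hydroxyl groups on C4 should leave its link to C9 weak once a carbonyl can form. It reasoned, mistakenly, that the amino group on C9 should make N2 a good acceptor for the proton; C9 is saturated, so that group is not conjugated with the imine, and N2 owes its basicity to its own lone pair. The forecaster expected these substituents to ease the barrier relative to an unsubstituted case of this kind. The forecaster thought that the transfer of H7 would run ahead of the carbon-carbon cleavage. It pictured one continuous event with no intermediate, and it guessed a central transition state.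

Before any of this can be tested, two conventions have to be known. For the energies, the level is B3LYP-D3(BJ)/def2-SVP in the gas phase and the energies are given in electronic energy, unless something else is named; a barrier is counted from the minimum at the reactant end of the path. For the bonds, bond orders are Wiberg bond orders in the IAO basis.

Where do the atoms of the six-membered ring stand near the start of the stretch? The thing to look at is the distance from H7 to N2 against its distance to O7, and the length of the carbon-carbon link: at 3% of the stretch of the path in which the bonds change the electronic energy at B3LYP-D3(BJ)/def2-SVP in the gas phase is 3.2 kcal/mol above the minimum at the reactant end of the path, with N2-H7 at 1.67 Å (bond order 0.16), O7-H7 at 1.00 Å (0.71), C4-C9 at 1.58 Å (0.88).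

How high is the top of the path? The calculation gives a barrier of 21.7 kcal/mol in electronic energy above the minimum at the reactant end of the path at B3LYP-D3(BJ)/def2-SVP in the gas phase. A second level on the same geometries gives a barrier of 27.1 kcal/mol in electronic energy above the minimum at the reactant end of the path at ωB97M-V/def2-TZVP//B3LYP-D3(BJ)/def2-SVP in the gas phase. On the height: the blind forecast of 26.0 kcal/mol for the barrier in electronic energy above the minimum at the reactant end of the path at B3LYP-D3(BJ)/def2-SVP in the gas phase came out 4.3 kcal/mol too high.

Where on the path does that top lie? By the calculation, the transition state lies at 47% of the stretch of the path in which the bonds change. On the position: the blind forecast that the transition state would be central does not hold: judged by how far the bond changes have come, the transition state is late.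

What remains to be done beyond the top? The place to look is again H7 between its two partners, and then the gap between C4 and C9: at 76% of the stretch of the path in which the bonds change the electronic energy at B3LYP-D3(BJ)/def2-SVP in the gas phase is 14.1 kcal/mol above the minimum at the reactant end of the path, with N2-H7 at 1.04 Å (bond order 0.80), O7-H7 at 1.70 Å (0.10), C4-C9 at 2.14 Å (0.23).

Do the two bonds to H7 go their own ways or share one motion? According to the calculation, along the path O7-H7 and N2-H7 change together. And how does the carbon-carbon link stand relative to the hydrogen transfer? On the sequence: the blind forecast that O7-H7 would change before C4-C9 along the path holds: along the path O7-H7 changes before C4-C9.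

One question is left: is there any pause between the hydrogen transfer and the cleavage? On the shape of the path: the forecast that the path would run in one stage holds: along the path the bonds change in one stage.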